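A: The forecaster had the structures, the bonds that change, the level and the medium; it had no number of the calculation. The step in front of it was `[H]/[C-:5]=[N+:1](/C(N)O)[CH2:9]C>>C[CH2:9]/[CH:5]=[N:1]\C(N)O`.

B: What can be read off the drawing?

A: C5 bears a formal negative charge, and its neighbour N1 bears a formal positive one. C9, the methylene carbon of the ethyl group, is bonded to N1 on the left of the arrow and to C5 on the right, so C9-C5 forms and C9-N1 breaks. The carbon with the amino and hydroxy groups stays on N1.

B: How would the forecaster reason toward a barrier?

A: The forecaster thought a carbene-like C5 would accept a migrating alkyl group readily but not freely. It reasoned that C9 would have to slide over the carbon-nitrogen bond while the nitrogen lone pair reorganised into a new pi bond, but that last part is mistaken for the drawn structure, where the pi bond is already present and N1 gains a lone pair only as C9 leaves. The forecaster judged the substituent on N1 a spectator that would neither push nor strongly hinder the shift. The forecaster inferred a figure for the barrier from these points.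

B: And its picture of the saddle point?

A: The forecaster pictured C9 bridging N1 and C5. It expected C9-N1 to be stretched beyond a normal single bond but unbroken. It expected C9-C5 to be somewhat longer. The forecaster concluded that the bridging topology would demand motion of C9 before the new bond could form. It expected a central transition state.

B: What convention does the calculation use?

A: Here energies are given in electronic energy at ωB97M-V/def2-TZVP//B3LYP-D3(BJ)/def2-SVP in the gas phase, unless something else is named, and a barrier is counted from the minimum at the reactant end of the path.

B: How high is the climb?

A: In the calculation, the barrier in electronic energy above the minimum at the reactant end of the path in the gas phase, always with the saddle point and the minima on both sides as optimised at B3LYP-D3(BJ)/def2-SVP, comes to 71.5 kcal/mol at B3LYP-D3(BJ)/def2-SVP, 64.3 kcal/mol at M06-2X/def2-TZVP and 63.4 kcal/mol at ωB97M-V/def2-TZVP. The blind forecast of 31.0 kcal/mol for the barrier in electronic energy above the minimum at the reactant end of the path at ωB97M-V/def2-TZVP//B3LYP-D3(BJ)/def2-SVP in the gas phase came out 32.4 kcal/mol too low.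

B: And between the two ends of the path?

A: Between them stands a -34.4 kcal/mol reaction energy in electronic energy between the minima at the two ends of the path at ωB97M-V/def2-TZVP//B3LYP-D3(BJ)/def2-SVP in the gas phase. The path runs in one stage.

B: Now the breaking bond.

A: The optimised reactant has C9-N1 at 1.47 Å at the reactant end of the path, and the saddle point has C9-N1 at 1.85 Å at the transition state. The forecast of 1.92 Å for C9-N1 came out 0.07 Å too long, which counts as a hit.

B: The forming bond?

A: The optimised product has C9-C5 at 1.52 Å at the product end of the path, and the saddle point has C9-C5 at 1.90 Å at the transition state. The forecast of 2.10 Å for C9-C5 came out 0.20 Å too long.

B: How far have the bonds come, and what do the atoms carry?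

A: For these, the charges are IAO charges and the bond orders are of Wiberg's kind, in the IAO basis, at B3LYP-D3(BJ)/def2-SVP. The reactant and the saddle point set -0.07 e on N1 at the reactant end of the path beside -0.22 e on N1 at the transition state. The same two points give -0.30 e on C5 at the reactant end of the path and -0.25 e on C5 at the transition state. The saddle point carries a C9-C5 bond order of 0.48 and a C9-N1 bond order of 0.51. C9-C5 stands at 46% of its change in bond order, and C9-N1 stands at 48% of its change in bond order. The two forming and breaking bonds have made 47% of their change in bond order on average. The blind forecast that the transition state would be central holds: the transition state is central.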